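All the forecaster had to go on were two drawn molecules, the bonds that change, the method and the question. No energy, no distance and no charge from the calculation was at hand. As for the names used below, partner A is `C=C[N:5]=[N+:9]=[N-:8]`, which bears N5, N8 and N9, and partner B is `CC(=O)O[CH:4]=[C:2](C)C`, which bears C2 and C4. The whole change is `C=C[N:5]=[N+:9]=[N-:8].CC(=O)O[CH:4]=[C:2](C)C>>C=C[N:5]1[N:9]=[N:8][C:2](C)(C)[C@@H:4]1OC(C)=O`. In partner A the three nitrogens stand in a row, with a vinyl group on N5 and nothing further on N8. In partner B the double bond joins C4, which carries the acetate oxygen and one hydrogen, to C2, which carries two methyl groups. N5-C4 forms and N8-C2 forms, so the product `C=C[N:5]1[N:9]=[N:8][C:2](C)(C)[C@@H:4]1OC(C)=O` holds a ring of three nitrogens and two carbons. C4-C2 drops to a single bond, and so does N5-N9.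

The forecaster reasoned that the azide would add across the double bond through one transition state. It reasoned that the acetate oxygen would push electron density toward C2, and that C4 would be the electrophilic end. The forecaster pictured the azide as polarised the other way, with N8 expected to be its electrophilic end. The vinyl group on N5 was expected to help the alkene as a donor toward the azide. For the barrier, the forecaster judged that an acetate oxygen would be a weaker donor than an ether oxygen. It reasoned that the two methyl groups on C2 would get in the way of N8, so the climb should be moderate. For the geometry, the forecaster argued that the pairing of C2 with N8 would be the main orbital interaction, so N8-C2 should be the shorter contact. It thought that the methyl groups would keep this contact from being very short, and that N5-C4 would be the longer one. The forecaster reasoned that both contacts would still be beyond bonding distance and that much energy would be released. On the position of the transition state its guess was central.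

Now to the computed picture, geometry to begin with. The reacting atoms form a ring of five atoms at the saddle point, and the path runs in one stage. The vibration that carries the system over the top appears as a single imaginary frequency of 364i cm-1. The optimised structure has N5-C4 at 2.20 Å at the transition state, against N5-C4 at 1.44 Å at the product end of the path. On this distance, the blind forecast of 2.35 Å for N5-C4 at the transition state was 0.15 Å too long, which counts as a hit. The other new contact is found as N8-C2 at 2.10 Å, and it ends as N8-C2 at 1.49 Å at the product end of the path. The blind forecast of 2.15 Å for N8-C2 at the transition state was 0.05 Å too long, which counts as a hit.

The energies need a convention: unless something else is named, an energy here is an electronic energy at ωB97M-V/def2-TZVP on geometries from B3LYP-D3(BJ)/def2-SVP in the gas phase, and a barrier is counted from the separated molecules. At the level of the geometries the calculation gives a 13.2 kcal/mol barrier in electronic energy above the separated molecules at B3LYP-D3(BJ)/def2-SVP in the gas phase. Splitting that number into parts, the 23.7 kcal/mol of electronic energy to distort partner A, the 9.5 kcal/mol of electronic energy to distort partner B and the electronic interaction energy of -20.0 kcal/mol between them add up to the barrier of 13.2 kcal/mol in electronic energy above the separated molecules at B3LYP-D3(BJ)/def2-SVP in the gas phase. The product side comes out with a reaction energy of -37.4 kcal/mol in electronic energy between the separate, relaxed molecules of the two sides at ωB97M-V/def2-TZVP//B3LYP-D3(BJ)/def2-SVP in the gas phase. The climb itself is a 20.1 kcal/mol barrier in electronic energy above the separated molecules at ωB97M-V/def2-TZVP//B3LYP-D3(BJ)/def2-SVP in the gas phase. For the height of the barrier, the blind forecast of 20.0 kcal/mol for the barrier in electronic energy above the separated molecules at ωB97M-V/def2-TZVP//B3LYP-D3(BJ)/def2-SVP in the gas phase was 0.1 kcal/mol too low, which counts as a hit.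

What remains is how far the bonding has moved at the top. A word on definitions: the bond orders are of Wiberg's kind, in the IAO basis and the charges are IAO charges, at B3LYP-D3(BJ)/def2-SVP. Between the two molecules, partner B has given up 0.13 e of charge at the transition state. For the new bonds, N5-C4 stands at 29% of its change in bond order at the transition state, and N8-C2 stands at 38% of its change in bond order. Over the pair, the two forming bonds have made 34% of their change in bond order on average. The bonds that were there from the start show C4-C2 with a bond order of 1.44 and N5-N9 with a bond order of 1.37. Regarding where the saddle point sits along the way, the blind forecast that the transition state would be central does not hold: the transition state is early.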